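Look at the step as drawn: `CCS[C:5](=O)[O:1]/[CH:4]=[CH:2]\[CH:6]=[N:3]\C>>CCS[C:5](=O)[N:3](C)/[CH:6]=[CH:2]\[CH:4]=[O:1]`. What sits on the reacting atoms? C5 carries the ethylthio group and a carbonyl oxygen, and on the left it is tied to O1. O1 sits on C4, at one end of the chain C4, C2, C6. At the other end of that chain stands N3, which bears a methyl group. Now read the two sides against each other, and you can list the changes yourself. N3-C5 forms and O1-C5 breaks. C6-C2 rises to a double bond, and C4-O1 rises to a double bond. N3-C6 drops to a single bond, and C2-C4 drops to a single bond. The step drawn here, read from left to right, is a 1,5-shift of an acyl group from oxygen to nitrogen.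

The saddle point and the minima on both sides were optimised at B3LYP-D3(BJ)/def2-SVP in the gas phase, and the other levels you meet here are single points on those geometries. That leaves you with two questions. How high is the barrier to this shift? And how far does that number differ from level to level?

What follows is electronic energy at B3LYP-D3(BJ)/def2-SVP in the gas phase wherever nothing else is named, with each barrier counted from the reactant at its lowest located minimum. Start with the level of the optimisation, where the calculation gives a 14.7 kcal/mol barrier in electronic energy above the reactant at its lowest located minimum at B3LYP-D3(BJ)/def2-SVP in the gas phase. Next, take a level with the same basis set, and you find a 19.1 kcal/mol barrier in electronic energy above the reactant at its lowest located minimum at B3LYP/def2-SVP//B3LYP-D3(BJ)/def2-SVP in the gas phase. What about a level with another basis set? There you read a 20.8 kcal/mol barrier in electronic energy above the reactant at its lowest located minimum at B3LYP/6-31G(d)//B3LYP-D3(BJ)/def2-SVP in the gas phase.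

Now turn to the two sides of the reaction. The level of the optimisation yields a reaction energy of -10.2 kcal/mol in electronic energy between the separate, relaxed molecules of the two sides at B3LYP-D3(BJ)/def2-SVP in the gas phase. The second level yields a reaction energy of -7.1 kcal/mol in electronic energy between the separate, relaxed molecules of the two sides at B3LYP/def2-SVP//B3LYP-D3(BJ)/def2-SVP in the gas phase. The third level yields a reaction energy of -4.7 kcal/mol in electronic energy between the separate, relaxed molecules of the two sides at B3LYP/6-31G(d)//B3LYP-D3(BJ)/def2-SVP in the gas phase.

So how far apart do the barriers stand, set against the level of the optimisation? Take the second level: going from B3LYP-D3(BJ)/def2-SVP to B3LYP/def2-SVP//B3LYP-D3(BJ)/def2-SVP, in electronic energy in the gas phase, raises the barrier, counted from the reactant at its lowest located minimum, by 4.4 kcal/mol. And the third? Here, going from B3LYP-D3(BJ)/def2-SVP to B3LYP/6-31G(d)//B3LYP-D3(BJ)/def2-SVP, in electronic energy in the gas phase, raises the barrier, counted from the reactant at its lowest located minimum, by 6.1 kcal/mol.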